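Which bonds have to be made and broken, named by their atom labels, in `C[S:9]C.C[C:5](=[O:1])[O:3][OH:8]>>C[S:9](C)=[O:8].C[C:5]([OH:1])=[O:3]`?

As drawn, from left to right, this step is an oxidation of a sulfide or thiophene at sulfur by a peracid.

The bonds to be made are S9-O8 and H8-O1. The bonds to be broken are O8-H8 and O8-O3. Two further bonds change their order: O3-C5 rises to a double bond, and C5-O1 drops to a single bond.

What does the sulfur partner bring to the step? The sulfide `C[S:9]C` is dimethyl sulfide. S9 stands between two methyl groups, has a single bond to each of them, bears no oxygen and carries no formal charge.

What does the oxygen partner bring? The peracid `C[C:5](=[O:1])[O:3][OH:8]` is peracetic acid. C5 bears a methyl group, a double bond to O1 and a single bond to O3. O3 is joined to O8, and O8 carries H8, so an open chain runs from C5 through O3 and O8 to H8. The molecule has no ring and no formal charge.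

Which atoms take part in the change? Six take part: S9, O8, H8, O1, O3 and C5. The two methyl groups on S9 and the methyl group on C5 stay as drawn, and none of their bonds stands among those that change.

What is new on the product side? In `C[S:9](C)=[O:8]`, dimethyl sulfoxide, S9 now bears O8 through a double bond. In `C[C:5]([OH:1])=[O:3]`, acetic acid, O1 now bears the former H8, and O3 is the doubly bonded oxygen on C5.

On geometries from B3LYP-D3(BJ)/def2-SVP throughout: electronic energies in the gas phase, with barriers from the separated molecules.

4.8 kcal/mol at B3LYP-D3(BJ)/def2-SVP, 14.8 kcal/mol at ωB97M-V/def2-TZVP: this step's barrier moves by +10.0 kcal/mol between the two.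

Of its class 68 steps are computed alike: for them that move has a median of +10.6 kcal/mol, and eight of ten lie between +9.8 kcal/mol and +12.3 kcal/mol: this step lies inside that span.

For a next step of this class computed alike: add the class's median to the barrier at B3LYP-D3(BJ)/def2-SVP and allow for 1.7 kcal/mol: in eight of ten or more of these steps the sum lay that near the barrier at ωB97M-V/def2-TZVP.

For this step the sum is 15.4 kcal/mol and the barrier at ωB97M-V/def2-TZVP 14.8 kcal/mol: 0.6 kcal/mol apart, within the allowance; without the median added the miss is 10.0 kcal/mol; this step is itself among the 68 steps counted.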